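The reaction `C[SiH:1](C)[C@@H:2]1[CH:6]=[CH:3][CH:5]=[C:4]1c1ccc(Br)cc1>>C[SiH:1](C)[C@H:6]1[CH:2]=[C:4](c2ccc(Br)cc2)[CH:5]=[CH:3]1` asks for one bond to be made and one to be broken: Si1-C6 forms and Si1-C2 breaks. Si1 is the silicon of a dimethylsilyl group, and its two methyl groups and its hydrogen stay on it from start to finish. The ring is a cyclopentadiene of five carbons, running C2, C6, C3, C5, C4 and back to C2. C2 is the one saturated ring carbon of the reactant, and it holds Si1 and a hydrogen. Its two ring neighbours are C6, which bears a hydrogen and nothing else, and C4, which carries the para-bromophenyl ring. The silyl group therefore travels one carbon round the ring, to the neighbour on the side opposite the aryl-bearing carbon.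

Now for the double bonds. C6 becomes the saturated ring carbon of the product, so C6-C3 drops to a single bond. C5-C4 drops to a single bond as well. C2-C4 rises to a double bond, and C3-C5 rises to a double bond. The fifth ring bond, the one joining the old and the new silicon-bearing carbons, is drawn single on both sides of the arrow. The product is again a cyclopentadiene and an isomer of the reactant, and both sides are neutral. In the reactant, silicon and the aryl group stand on neighbouring ring carbons, C2 and C4. In the product they stand on C6 and C4, with C2 between them.

How high is the barrier for that hop round the ring?

No structure was relaxed in a solvent: each number there rests on single points at the gas-phase geometries and is set against the gas phase; energies are electronic, at B3LYP-D3(BJ)/def2-SVP, the barrier counted from the minimum at the reactant end of the path; 0.5 kcal/mol or less counts as about the same. For the passage of Si1 from C2 to C6 the calculation finds a barrier of 15.0 kcal/mol in the gas phase. Si1 is bound to C2 at one end of the path and to C6 at the other. The conductor-like model lowers the barrier by 0.7 kcal/mol in acetonitrile and lowers it by 0.3 kcal/mol in toluene: the second counts as about the same as in the gas phase. SMD lowers the barrier by 1.0 kcal/mol in acetonitrile and lowers it by 0.5 kcal/mol in toluene: the second counts as about the same as in the gas phase. For each solvent the two continuum models, the conductor-like one and SMD, give barriers within 0.5 kcal/mol of each other. Charges are IAO charges. The labelled atoms are the silicon Si1 and the five ring carbons C2, C3, C4, C5 and C6; at them Si1-C6 forms, Si1-C2 breaks, C2-C4 rises to a double bond, C3-C5 rises to a double bond, C6-C3 drops to a single bond and C5-C4 drops to a single bond. At the transition state the labelled atoms bear about as much charge, signs aside, as at the reactant end of the path. Take 100 steps computed alike whose labelled atoms bear about as much charge, signs aside, at the transition state: acetonitrile in the conductor-like model lowers the barrier in 46 of them, leaves it about the same in 36 and raises it in 18; this step is among the 46 with the lower barrier; in SMD acetonitrile lowers this step's barrier.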